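`c1ccc(-c2cn[c:1]([N:3]=[N+:9]=[N-:7])[n:4]c2)nc1`

Bond bookkeeping. One bond has to be made: N4-N7, from the ring nitrogen N4 to the end nitrogen of the azide group, N7. Every pair of atoms bonded on the left stays bonded on the right, so nothing has to be broken outright.

The step as drawn: `c1ccc(-c2cn[c:1]([N:3]=[N+:9]=[N-:7])[n:4]c2)nc1>>c1ccc(-c2cn[c:1]3[n:3][n:9][n:7][n:4]3c2)nc1`. As drawn, from left to right, this step is an azide-tetrazole ring closure.

Convention for these notes: bond orders are Wiberg bond orders in the IAO basis. Further bonds keep their atoms and change in order only: in the Kekulé form C1-N3 becomes double and N3-N9 and C1-N4 become single, while N9-N7 stays double and changes just in its computed order.

Reading the left side: there is a six-membered ring with two nitrogens. The azide group stands on C1, the carbon between N4 and the other ring nitrogen. The chain runs C1, N3, N9, N7, with the formal plus on N9 and the formal minus on N7. Across the ring from C1 sits a pyridine ring, joined through the carbon next to its nitrogen; none of the bonds in play touches it. On the right, a new five-membered ring with four nitrogens is fused to the old six-membered ring. Its atoms are C1, N3, N9, N7 and N4.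

Open questions for the walk along the path. How high is the top, and where does the transition state lie in the stretch where the bonds change? At what point is the new bond halfway? How many stages does the change take? And where does the far end lie in energy against the start?

For the energies, energies are given in electronic energy at B3LYP-D3(BJ)/def2-SVP in the gas phase, unless something else is named, and a barrier is counted from the minimum at the reactant end of the path.

The one distance to watch is N4-N7, the contact that the new ring needs. On the way up, at 23% of the stretch of the path in which the bonds change the electronic energy at B3LYP-D3(BJ)/def2-SVP in the gas phase is 21.9 kcal/mol above the minimum at the reactant end of the path, with N4-N7 at 2.19 Å (bond order 0.22).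

Now the top of the path. The transition state comes at 48% of the stretch of the path in which the bonds change, and judged by how far the bond changes have come, the transition state is early. The climb to it comes out as a barrier of 24.2 kcal/mol in electronic energy above the minimum at the reactant end of the path at B3LYP-D3(BJ)/def2-SVP in the gas phase, with a barrier of 23.6 kcal/mol in electronic energy above the minimum at the reactant end of the path at ωB97M-V/def2-TZVP//B3LYP-D3(BJ)/def2-SVP in the gas phase beside it.

At what point along the stretch is the new bond halfway? N4-N7 is half changed at 59% of the stretch of the path in which the bonds change. And the number of stages? Along the path the bonds change in one stage.

On the far side of the saddle point the thing to look at is still the contact between N4 and N7. Here, at 95% of the stretch of the path in which the bonds change the electronic energy at B3LYP-D3(BJ)/def2-SVP in the gas phase is 11.3 kcal/mol above the minimum at the reactant end of the path, with N4-N7 at 1.45 Å (bond order 1.07).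

Note that at 95% of that stretch the path is not yet at its end: the energy there lies 5.7 kcal/mol above the minimum at the product end of the path. The step has a reaction energy in electronic energy between the minima at the two ends of the path at B3LYP-D3(BJ)/def2-SVP in the gas phase that comes to 5.6 kcal/mol.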